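`C[C:3](C)=[C:9]=O.CC(Cl)=[C:1]=[O:6]`

Two methyl groups sit on C3, and a methyl group and a chlorine atom sit on the carbon next to C1, in `C[C:3](C)=[C:9]=O.CC(Cl)=[C:1]=[O:6]>>C/C(Cl)=[C:1]1/[C:3](C)(C)[C:9](=O)[O:6]1`. The step drawn here, read from left to right, is a [2+2] cycloaddition of two ketenes to a 4-alkylidene beta-lactone (the diketene type). C3 holds its two methyl groups and is double-bonded to C9. C9 is the middle carbon of that ketene and carries a further double bond, to an oxygen that bears no label. In the other ketene C1 is the middle carbon. It is double-bonded on one side to O6 and on the other to the unlabelled carbon that holds the methyl group and the chlorine. None of the atoms C1, C3, C9 and O6 carries a hydrogen, and no bond to chlorine changes.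

Each molecule brings two atoms to the new bonds: C3 and C9 from the dimethyl ketene, C1 and O6 from the chlorine-bearing one. Two bonds form. C3-C1 joins the carbon with the two methyl groups to the middle carbon of the other ketene. C9-O6 joins the middle carbon of the dimethyl ketene to the oxygen of the other. C3-C9 drops to a single bond. C1-O6 drops to a single bond as well.

The product has a new four-membered ring, running C1, C3, C9, O6 and back to C1. C3 now bears its two methyl groups and two ring bonds, C9 is a carbonyl carbon in the ring, O6 is the ring oxygen, and C1 bears a double bond outside the ring, to the carbon with the methyl group and the chlorine.

B3LYP-D3(BJ)/def2-SVP, gas phase, for energies, geometries and harmonic frequencies alike; in this class two molecules meet at the saddle point, and both barriers count from the separated molecules. Added here is the change in zero-point energy, the energy that a molecule's vibrations keep even at absolute zero. In electronic energy 11.5 kcal/mol, with zero-point energy 12.8 kcal/mol: this reaction's correction comes to +1.3 kcal/mol. 272 reactions of the class are counted: their median correction is +1.3 kcal/mol, and four of five run from +0.8 kcal/mol to +1.9 kcal/mol. For a further reaction of the class: its electronic barrier plus 1.3 kcal/mol, margin 0.6 kcal/mol: enough in at least four of five counted reactions. Here: 12.8 kcal/mol by the sum, 12.8 kcal/mol by the calculation: 0.0 kcal/mol apart, inside the margin.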